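`C[C:1](=[O:3])/[CH:9]=[CH:2]/Cl.C[CH:7]=[CH2:8]`

We begin with the ring of six reacting atoms at the saddle point: O3, C1, C9, C2, C7 and C8. Let us put the reaction on the board with those labels: `C[C:1](=[O:3])/[CH:9]=[CH:2]/Cl.C[CH:7]=[CH2:8]>>C[C:1]1=[CH:9][C@@H:2](Cl)[C@H:7](C)[CH2:8][O:3]1`. As drawn, from left to right, this step is a hetero-Diels-Alder reaction of a heterodiene with an alkene. Reading the left side, C1 carries a methyl group and the double bond to O3, C9 joins C1 to C2, and C2 carries the chlorine. In the second molecule, C7 carries a methyl group and is double-bonded to the methylene end C8. Two bonds form, C2-C7 and O3-C8. C1-O3, C2-C9 and C7-C8 each drop to a single bond, and C9-C1 rises to a double bond. The saddle point is exo, with methyl as the reference group.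

We work from one set of geometries: the saddle point and the minima on both sides are optimised at B3LYP-D3(BJ)/def2-SVP, and every other level is a single point on those structures. How high is the barrier at that level? What does each other level give for this one saddle point, and what reaction energy goes with it?

Unless something else is named, barriers are counted from the separated molecules and given in electronic energy, in the gas phase, at B3LYP-D3(BJ)/def2-SVP. The calculation gives a 21.1 kcal/mol barrier in electronic energy above the separated molecules at B3LYP-D3(BJ)/def2-SVP in the gas phase. We go through the others in turn: first the dispersion term, then the basis sets, then the other functionals. Our next entry is a 29.3 kcal/mol barrier in electronic energy above the separated molecules at B3LYP/def2-SVP//B3LYP-D3(BJ)/def2-SVP in the gas phase. A change of basis set brings a 20.5 kcal/mol barrier in electronic energy above the separated molecules at B3LYP-D3(BJ)/6-31G(d)//B3LYP-D3(BJ)/def2-SVP in the gas phase. A further basis set brings a 25.0 kcal/mol barrier in electronic energy above the separated molecules at B3LYP-D3(BJ)/def2-TZVP//B3LYP-D3(BJ)/def2-SVP in the gas phase. Another functional brings a 27.8 kcal/mol barrier in electronic energy above the separated molecules at M06-2X/def2-TZVP//B3LYP-D3(BJ)/def2-SVP in the gas phase. The final entry on the board is a 28.2 kcal/mol barrier in electronic energy above the separated molecules at ωB97X-D/6-311+G(d,p)//B3LYP-D3(BJ)/def2-SVP in the gas phase.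

Now the reaction energies, taken in the same order. As computed, the first entry is a reaction energy of -32.1 kcal/mol in electronic energy between the separate, relaxed molecules of the two sides at B3LYP-D3(BJ)/def2-SVP in the gas phase. Beside it we write a reaction energy of -24.9 kcal/mol in electronic energy between the separate, relaxed molecules of the two sides at B3LYP/def2-SVP//B3LYP-D3(BJ)/def2-SVP in the gas phase. A change of basis set brings a reaction energy of -32.4 kcal/mol in electronic energy between the separate, relaxed molecules of the two sides at B3LYP-D3(BJ)/6-31G(d)//B3LYP-D3(BJ)/def2-SVP in the gas phase. A further basis set brings a reaction energy of -25.5 kcal/mol in electronic energy between the separate, relaxed molecules of the two sides at B3LYP-D3(BJ)/def2-TZVP//B3LYP-D3(BJ)/def2-SVP in the gas phase. Another functional brings a reaction energy of -32.8 kcal/mol in electronic energy between the separate, relaxed molecules of the two sides at M06-2X/def2-TZVP//B3LYP-D3(BJ)/def2-SVP in the gas phase. The final entry is a reaction energy of -32.0 kcal/mol in electronic energy between the separate, relaxed molecules of the two sides at ωB97X-D/6-311+G(d,p)//B3LYP-D3(BJ)/def2-SVP in the gas phase.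

We turn to the shifts in the barrier, beginning again with the dispersion term. At B3LYP-D3(BJ)/def2-SVP, in electronic energy, the D3(BJ) dispersion term lowers the barrier, counted from the separated molecules, by 8.2 kcal/mol. For the first basis set, from B3LYP-D3(BJ)/def2-SVP to B3LYP-D3(BJ)/6-31G(d)//B3LYP-D3(BJ)/def2-SVP the barrier, counted from the separated molecules, moves by 0.6 kcal/mol: the two values count as about the same; both barriers are in electronic energy in the gas phase. For the second, from B3LYP-D3(BJ)/def2-SVP to B3LYP-D3(BJ)/def2-TZVP//B3LYP-D3(BJ)/def2-SVP the barrier, counted from the separated molecules, rises by 3.9 kcal/mol; both barriers are in electronic energy in the gas phase. Among the other functionals, from B3LYP-D3(BJ)/def2-SVP to M06-2X/def2-TZVP//B3LYP-D3(BJ)/def2-SVP the barrier, counted from the separated molecules, rises by 6.7 kcal/mol; both barriers are in electronic energy in the gas phase. Finally, from B3LYP-D3(BJ)/def2-SVP to ωB97X-D/6-311+G(d,p)//B3LYP-D3(BJ)/def2-SVP the barrier, counted from the separated molecules, rises by 7.1 kcal/mol; both barriers are in electronic energy in the gas phase.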